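`COc1ccccc1C[S@@H+:1][SiH2-:4]`

A: Start at the sulfur. As drawn, S1 carries three things: a methylene group, the hydrogen H1 and the silicon Si4. It bears a formal plus charge. The methylene group leads to a benzene ring of six carbons, and the ring carbon next to that attachment holds a methoxy group.

B: Give me the silicon too.

A: Si4 holds S1 and two hydrogens of its own, and it bears a formal minus charge.

B: So the two neighbouring atoms carry opposite formal charges, and H1 stands on the sulfur. Write the change out.

A: As drawn, the step runs `COc1ccccc1C[S@@H+:1][SiH2-:4]>>COc1ccccc1C[S:1][SiH3:4]`.

B: Name it.

A: As drawn, from left to right, this step is a shift of a hydrogen from sulfur to silicon in the Lewis adduct of a silylene with a single thiol molecule, the second half of the insertion into the S-H bond, computed in the gas phase.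

B: Now read the bonds off for me.

A: Si4-H1 forms and S1-H1 breaks. On the right-hand side, S1 and Si4 carry no formal charge, Si4 holds three hydrogens, and S1 keeps the methylene group and Si4. The ring and the methoxy group keep every bond as drawn on both sides.

B: So H1 is the atom to watch, with S1 and Si4 on either side. Put the ground rules down before any figures.

A: The setting, unless another is named: electronic energy, B3LYP-D3(BJ)/def2-SVP, the gas phase, with a barrier measured from the minimum at the reactant end of the path. The bond orders are of Wiberg's kind, in the IAO basis.

B: Where does H1 stand between S1 and Si4 at a point on the climb?

A: 25% of the way along the stretch of the path in which the bonds change, the electronic energy at B3LYP-D3(BJ)/def2-SVP in the gas phase lies 11.8 kcal/mol above the minimum at the reactant end of the path; Si4-H1 measures 2.01 Å (bond order 0.16), S1-H1 measures 1.40 Å (0.81).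

B: Where does the transition state lie?

A: The transition state lies at 61% of the stretch of the path in which the bonds change.

B: How high is it?

A: The calculation finds a barrier of 14.8 kcal/mol above the minimum at the reactant end of the path, in electronic energy at B3LYP-D3(BJ)/def2-SVP in the gas phase. Beside it stands a barrier of 18.7 kcal/mol above the minimum at the reactant end of the path, in electronic energy at ωB97M-V/def2-TZVP//B3LYP-D3(BJ)/def2-SVP in the gas phase.

B: Is that transition state early or late?

A: Early or late is judged here by the bond orders: on average the two forming and breaking bonds have come 58% of their way at the transition state (early under 40%, late over 60%), which makes it central; the place on the way, in per cent of the stretch, is a second measure. The path has a single stage.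

B: Where do Si4-H1 and S1-H1 stand at a point past the transition state?

A: 74% of the way along the stretch of the path in which the bonds change, the electronic energy at B3LYP-D3(BJ)/def2-SVP in the gas phase lies 13.9 kcal/mol above the minimum at the reactant end of the path; Si4-H1 measures 1.57 Å (bond order 0.68), S1-H1 measures 1.76 Å (0.29). At 74% of that stretch the path is not yet at its end: the energy there lies 58.9 kcal/mol above the minimum at the product end of the path. The calculation gives a -45.0 kcal/mol reaction energy between the minima at the two ends of the path, in electronic energy at B3LYP-D3(BJ)/def2-SVP in the gas phase.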